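Stand with me at the reactant end of the path, where every bond is still as drawn on the left of the reaction. Here is the whole step, with labels on the reacting atoms: `FC(F)[C:3]#[N+:1][S-:7].CN(c1ccccc1)[C:6]#[N:4]>>CN(c1ccccc1)[c:6]1[s:7][n:1][c:3](C(F)F)[n:4]1`.

The step drawn here, read from left to right, is a 1,3-dipolar cycloaddition of a nitrile sulfide to a nitrile.

Take the two molecules on the left one at a time. In `FC(F)[C:3]#[N+:1][S-:7]` you have a chain of three labelled atoms, C3, N1 and S7. C3 carries the difluoromethyl group and is joined to N1 by a triple bond. N1 bears the formal positive charge, and S7, at the other end of the chain, bears the formal negative charge. Now turn to `CN(c1ccccc1)[C:6]#[N:4]`. Its cyano group is C6 triple-bonded to N4, and C6 is attached to a nitrogen that bears a methyl group and a phenyl ring.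

On the right stands `CN(c1ccccc1)[c:6]1[s:7][n:1][c:3](C(F)F)[n:4]1`, and you can walk around its five-membered ring atom by atom: C6, S7, N1, C3, N4, and back to C6. Two bonds form. C3-N4 joins the molecules at one side of the ring, and S7-C6 joins them at the other. C3 still carries the difluoromethyl group, and C6 still carries the nitrogen with its methyl group and phenyl ring. The triple bonds C3-N1 and N4-C6 of the left-hand side are ring bonds on the right.

To follow this in the calculation, you need two conventions. Unless something else is named, an energy here is an electronic energy at B3LYP-D3(BJ)/def2-SVP in the gas phase, and a barrier is counted from the complex of the two partners. The bond orders are of Wiberg's kind, in the IAO basis.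

Now take the two pairs of atoms that have to meet, C3 with N4 and S7 with C6. At 2% of the stretch of the path in which the bonds change the electronic energy at B3LYP-D3(BJ)/def2-SVP in the gas phase is 10.7 kcal/mol above the complex of the two partners, with C3-N4 at 2.37 Å (bond order 0.08), S7-C6 at 3.10 Å (0.05).

Where does the transition state lie? The transition state lies at 25% of the stretch of the path in which the bonds change.

What kind of transition state is it? Judged by how far the bond changes have come at the transition state, 21% on average (under 40% early, over 60% late), the transition state is early; the per cent of the stretch says where it lies on the way, which is another measure.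

How high is the climb to it? In the calculation the climb comes out as a barrier in electronic energy above the complex of the two partners at B3LYP-D3(BJ)/def2-SVP in the gas phase that comes to 15.5 kcal/mol. Beside it the calculation places a barrier in electronic energy above the complex of the two partners at ωB97M-V/def2-TZVP//B3LYP-D3(BJ)/def2-SVP in the gas phase that comes to 17.0 kcal/mol.

The path has a single stage.

How do C3-N4 and S7-C6 stand near the close of that stretch? At 99% of the stretch of the path in which the bonds change the electronic energy at B3LYP-D3(BJ)/def2-SVP in the gas phase is 40.3 kcal/mol below the complex of the two partners, with C3-N4 at 1.38 Å (bond order 1.21), S7-C6 at 1.91 Å (1.00). At 99% of that stretch the path is not yet at its end: the energy there lies 10.6 kcal/mol above the minimum at the product end of the path. For the whole step you get a reaction energy in electronic energy between the minima at the two ends of the path at B3LYP-D3(BJ)/def2-SVP in the gas phase that comes to -50.9 kcal/mol. On the same geometries the more reliable ωB97M-V/def2-TZVP gives this step a reaction energy of -59.7 kcal/mol.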